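In `Clc1cccc([N:5]=[N+:7]=[N-:9])c1.C[C:1]([N+](=O)[O-])=[CH2:2]>>C[C@:1]1([N+](=O)[O-])[N:5](c2cccc(Cl)c2)[N:7]=[N:9][CH2:2]1`, which bonds have to be made, which are given up, and what stands at the atoms that take part?

As drawn, from left to right, this step is a 1,3-dipolar cycloaddition of an azide to an alkene.

N5-C1 and N9-C2 have to be made, and they are the two new bonds of the product side. No atom leaves the molecules, and no bond is cut through entirely: what is given up is one bond from each of two drawn double bonds. C1-C2 drops to a single bond. N5-N7 drops to a single bond.

On the left stand two molecules. The azide `[N-:9]=[N+:7]=[N:5]c1cccc(Cl)c1` is a chain of three nitrogens, N5, N7 and N9, with a formal plus charge on N7 and a formal minus charge on N9. N5 is the end of the chain that is bonded to a benzene ring, and a chlorine stands meta to that bond. The nitroalkene `[CH2:2]=[C:1](C)[N+](=O)[O-]` has its double bond between C1 and C2: C1 is the substituted end, bearing a nitro group and a methyl group, and C2 is a methylene end.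

On the right stands one molecule, `C[C@@:1]1([N+](=O)[O-])[CH2:2][N:9]=[N:7][N:5]1c1cccc(Cl)c1`, with a ring of five atoms that runs N5, N7, N9, C2, C1. The formal charges on N7 and N9 are absent from it. C1 is a stereocentre in the product, drawn as one configuration.

Both reaction energies are taken between the separate, relaxed molecules of the two sides, the reactant side's energy being taken off the product side's; everything here is at B3LYP-D3(BJ)/def2-SVP in the gas phase, the geometries and harmonic frequencies too; throughout this class two molecules become one; 298.15 K, every species an ideal gas at 1 atm. A correction of +17.4 kcal/mol leads from this step's reaction energy of -26.7 kcal/mol in electronic energy to -9.3 kcal/mol in free energy. Two molecules end as one, so free motion has turned into vibration: the entropy term alone comes to +14.6 kcal/mol; the rest of the correction, +2.8 kcal/mol, is zero-point energy and thermal enthalpy. Across all classes, over 22,021 computed steps in which two molecules become one (none larger than 28 non-hydrogen atoms), the corrections have their median at +18.1 kcal/mol; +16.1 kcal/mol to +19.7 kcal/mol holds four in five; where no class is known, add 18.1 kcal/mol to the electronic reaction energy and keep a margin of 2.0 kcal/mol. That margin comes from the classes counted, most of them cycloadditions, and does not hold for every class: many steps that join two molecules add only about 15 kcal/mol. +17.5 kcal/mol is the median correction of 636 counted steps of this one class; four in five of them lie from +16.6 kcal/mol to +18.5 kcal/mol; this step lies inside that range. With the class known, add 17.5 kcal/mol to a further step's electronic reaction energy to get the one in free energy, with a margin of 1.0 kcal/mol, that range's farthest reach from its median; a margin here is on the correction alone, not on the reaction energy's own accuracy. On this step the coarser rule gives -8.6 kcal/mol against -9.3 kcal/mol computed: 0.7 kcal/mol apart, inside the coarser rule's margin of 2.0 kcal/mol. The class's rule on this step: -26.7 kcal/mol plus 17.5 kcal/mol gives -9.2 kcal/mol, 0.1 kcal/mol from the computed -9.3 kcal/mol, inside the class's margin of 1.0 kcal/mol; on this step the class's rule is the closer of the two.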